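`COCC1(COC)C[C:9](=[O+:7][O-:2])C1`

What has to be made and broken at C9, O7 and O2 in `COCC1(COC)C[C:9](=[O+:7][O-:2])C1>>COCC1(COC)C[C:9]2(C1)[O:7][O:2]2`? As drawn, from left to right, this step is a closure of a carbonyl oxide to a dioxirane. The one bond to be made is C9-O2, and C9-O7 drops to a single bond; the drawing has no bond that breaks. The reactant is a carbonyl oxide built on a four-membered carbon ring. C9 is a member of that ring, and its two ring neighbours are methylene carbons. C9 is double-bonded to O7, which carries the formal positive charge, and O7 is singly bonded to the terminal O2, which carries the formal negative charge. Across the ring from C9 stands a quaternary carbon bearing two methoxymethyl groups, each joined through its methylene carbon. In the product, a new three-membered ring of C9, O7 and O2 stands on C9, which now bears two oxygens beside its two ring methylenes and is the spiro centre shared with the four-membered ring; O7 and O2 carry no formal charge. In this class one molecule passes through the saddle point; its barriers here are measured from the reactant at its lowest located minimum, at B3LYP-D3(BJ)/def2-SVP, gas phase, on that level's own geometries and harmonic frequencies. At absolute zero the vibrations still hold energy, the zero-point energy; its change up to the saddle point corrects the electronic barrier. On this step a correction of -0.9 kcal/mol links the electronic barrier, 19.3 kcal/mol, to the barrier with zero-point energy, 18.4 kcal/mol. 32 steps counted for the class: a median correction of -0.9 kcal/mol, four in five between -1.4 kcal/mol and -0.7 kcal/mol; this step's correction lies inside that range. Take 0.9 kcal/mol off a further step's electronic barrier to estimate its barrier with zero-point energy; of the class's counted steps at least four in five lay within the margin, 0.5 kcal/mol. For this step the median correction gives 18.4 kcal/mol, the computed barrier 18.4 kcal/mol: a gap of 0.0 kcal/mol, inside the margin.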